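Which bonds change when this ring gives up carbon dioxide, and what remains of it?

Begin with the groups on the drawing: `O=[C:5]1[CH2:9]/[C:1](=C\c2ncco2)[O:7]1>>O=[C:5]=[O:7].C(c1ncco1)=[C:1]=[CH2:9]`. As drawn, from left to right, this step is a loss of carbon dioxide from a 4-alkylidene beta-lactone to an allene.

The reactant holds a four-membered ring, and a five-membered oxazole ring stands outside it. Inside the lactone ring, C5 is the carbonyl carbon, with its own doubly bonded oxygen, and it is bonded to the ring oxygen O7 and to the methylene carbon C9. C9 has two hydrogens and is bonded on its other side to C1. C1 is bonded to O7 as well, and it has an exocyclic double bond to a carbon with one hydrogen. That carbon is joined to the oxazole at the ring carbon between its nitrogen and its oxygen.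

On the product side stand two molecules. One is carbon dioxide, `O=[C:5]=[O:7]`, made of C5, its carbonyl oxygen and O7. The other is the allene `[CH2:9]=[C:1]=Cc1ncco1`, in which C1 is the middle carbon, C9 is a methylene end, and the third carbon bears the oxazole and one hydrogen.

C9-C5 and O7-C1 break. C5-O7 rises to a double bond, and C9-C1 rises to a double bond. The product side has no bond between atoms that stood unbonded in the reactant.

Each reaction energy is taken between the separate, relaxed molecules of the two sides; the geometries come from B3LYP-D3(BJ)/def2-SVP and stay the same at both levels; all energies are electronic energies in the gas phase. The reaction energy of this step is 0.1 kcal/mol at B3LYP/def2-SVP, 3.4 kcal/mol at B3LYP-D3(BJ)/def2-SVP: a shift of +3.3 kcal/mol. For this class (60 counted steps), shifts run from +2.9 kcal/mol to +4.5 kcal/mol in eight cases of ten, with a median of +3.3 kcal/mol; this step, one of those counted, lies inside that span. On a further step of the class, add 3.3 kcal/mol to the value at B3LYP/def2-SVP, and the result estimates that step's reaction energy at B3LYP-D3(BJ)/def2-SVP; 1.2 kcal/mol is the margin (how far that span reaches from its median); the margin is on the shift between the two levels alone, not on how accurate either level is. On this step 0.1 kcal/mol plus 3.3 kcal/mol gives 3.4 kcal/mol, which is the value computed at B3LYP-D3(BJ)/def2-SVP to the tenth.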